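`C(F)(F)(F)c1cc(C2CC2)cc2n1[n:7][c:3]([C:6]([N:5]1[CH2:1][C@@H](C3(OCC4(CC4)CO3)C[CH2:4]1)O)=[O:2])c2Cl`

The part that moves is the bond C6-N5, which ties the carbonyl to the nitrogen of a piperidine ring: `C(F)(F)(F)c1cc(C2CC2)cc2n1[n:7][c:3]([C:6]([N:5]1[CH2:1][C@@H](C3(OCC4(CC4)CO3)C[CH2:4]1)O)=[O:2])c2Cl`

The step is a rotation around the carbon-nitrogen bond of a tertiary amide. Across the carbonyl, C6-C3 leads to a fused heteroaromatic carrying a chlorine beside the acyl group, a cyclopropyl group and a trifluoromethyl group. In the piperidine, C1 sits beside the carbon bearing the hydroxyl group and C4 beside a plain methylene. The neural network potential OrbMol v2 yielded energies and structures. Keep your eye on O2 and on the ring methylenes at N5.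

The forecaster began with the amide, seeing a piperidine-type nitrogen tied to an electron-poor fused ring, and reasoned that turning about C6-N5 would break the donation of the nitrogen lone pair into the carbonyl. With nothing around the molecule to support the polar form, it judged the barrier moderate. It then weighed two influences that it thought nearly cancelled: the withdrawing heteroaryl would demand more donation from N5 and push the barrier up, while the chlorine beside the acyl group would twist the ring and crowd the starting form, pulling the barrier down. At the top it pictured N5 going pyramidal, its lone pair lying roughly in the carbonyl plane, and the axis stretching as it lost its partial double-bond character. It noted that the two end forms differ only in which ring methylene faces O2. With C1 on that side, the hydroxyl could lean toward the carbonyl oxygen, although the ketal oxygens offered other partners. That gave the start a slight electrostatic edge, and it placed the end somewhat higher.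

How tall is the climb over this bond? The scale is gas-phase electronic energy, from the starting form. The calculation yields a barrier of 19.2 kcal/mol. The path began from a single starting conformer. On the barrier the forecaster said 15.0 kcal/mol, which is 4.2 kcal/mol too low. The step ends 2.3 kcal/mol above its start, which leaves a return barrier of 16.9 kcal/mol. For end minus start the forecast was 0.8 kcal/mol, 1.5 kcal/mol too low.

Now to the bond that turns. C6-N5 goes from 1.35 Å before the turn to 1.42 Å in the transition state and to 1.35 Å after the turn. The guess of 1.44 Å for the axis at the transition state came out 0.02 Å too long. The nitrogen is the next place to look. Before the turn the angle sum at N5 is 358°, at the transition state about 340°, after the turn 360°. What becomes of the ring methylenes on either side of it? C1 and C4 trade places: C1 is on the side of O2 before the turn, C4 after the turn. The dihedral angle O2-C6-N5-C4 reads 64° in the transition state, against about 180° before the turn and about 5° after the turn. At the transition state the dihedral angle O2-C6-N5-C1 comes to -66°; it is about -15° before the turn and about -175° after the turn. At the saddle point C1 and C4 straddle the carbonyl plane and lean toward O2. Now look across C6 to the fused ring. The group joined through C6-C3 turns as well: at the transition state the twist about C6-C3 (zero when flat) comes to about 5°; it is about 65° before the turn and about 60° after the turn. C6-C3 is 1.50 Å before the turn, 1.49 Å at the saddle point and 1.50 Å after the turn.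

A word on the source of these figures. The potential aims to copy ωB97M-V/def2-TZVPD. One last note concerns the map of the path itself. Only one of the two paths over the top was followed.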